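`CO[B:6](OC)[CH2:1][C:9](c1ccc([N+](=O)[O-])cc1)=[O:4]`

Look at the starting molecule with me. Boron B6 carries two methoxy groups and sits on the methylene carbon C1. Next door to C1 stands the carbonyl carbon C9, which holds O4 as its double-bonded oxygen and also carries a benzene ring with a nitro group opposite the point of attachment. What becomes of these atoms? Here is the reaction as drawn: `CO[B:6](OC)[CH2:1][C:9](c1ccc([N+](=O)[O-])cc1)=[O:4]>>CO[B:6](OC)[O:4][C:9](c1ccc([N+](=O)[O-])cc1)=[CH2:1]`. As drawn, from left to right, this step is a 1,3-shift of boron from carbon to oxygen in an alpha-boryl ketone.

Which bonds change? Compare the two sides. B6-O4 forms and B6-C1 breaks. C1-C9 rises to a double bond, and C9-O4 drops to a single bond. The two methoxy groups stay on boron, and the ring stays on C9.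

You have one saddle point between these two sides. It and the minima on both sides were optimised at B3LYP-D3(BJ)/def2-SVP, and each other level you meet here is a single point on those geometries. What should you ask of them? How high is the barrier at each level? What does the reaction energy come to? And how far does each barrier lie from the one at the geometry's own level?

For the energies that come next, the level is B3LYP-D3(BJ)/def2-SVP in the gas phase and the energies are given in electronic energy, unless something else is named; a barrier is counted from the reactant at its lowest located minimum.

Start at the geometry's own level, where the calculation finds a 30.0 kcal/mol barrier in electronic energy above the reactant at its lowest located minimum at B3LYP-D3(BJ)/def2-SVP in the gas phase. Next on the same saddle point comes a 27.3 kcal/mol barrier in electronic energy above the reactant at its lowest located minimum at M06-2X/def2-TZVP//B3LYP-D3(BJ)/def2-SVP in the gas phase. The third level yields a 29.8 kcal/mol barrier in electronic energy above the reactant at its lowest located minimum at ωB97X-D/def2-SVP//B3LYP-D3(BJ)/def2-SVP in the gas phase.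

And the two ends of the step? Starting again at the geometry's own level, you get a reaction energy of -10.7 kcal/mol in electronic energy between the separate, relaxed molecules of the two sides at B3LYP-D3(BJ)/def2-SVP in the gas phase. The second level returns a reaction energy of -13.9 kcal/mol in electronic energy between the separate, relaxed molecules of the two sides at M06-2X/def2-TZVP//B3LYP-D3(BJ)/def2-SVP in the gas phase. The third level returns a reaction energy of -8.4 kcal/mol in electronic energy between the separate, relaxed molecules of the two sides at ωB97X-D/def2-SVP//B3LYP-D3(BJ)/def2-SVP in the gas phase.

Now back to the barrier, and how far does it shift? Take the levels in the same order as before. In electronic energy in the gas phase, the change from B3LYP-D3(BJ)/def2-SVP to M06-2X/def2-TZVP//B3LYP-D3(BJ)/def2-SVP lowers the barrier, counted from the reactant at its lowest located minimum, by 2.7 kcal/mol. Turning to the third level, in electronic energy in the gas phase, the change from B3LYP-D3(BJ)/def2-SVP to ωB97X-D/def2-SVP//B3LYP-D3(BJ)/def2-SVP moves the barrier, counted from the reactant at its lowest located minimum, by 0.2 kcal/mol, which counts as about the same.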